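In the step `COC(=O)[c:2]1oc(=O)[cH:3][cH:8][cH:7]1.OC[C:6]#[CH:9]>>COC(=O)[C@@:2]12OC(=O)[C@@H:3]([CH:8]=[CH:7]1)[C:6](CO)=[CH:9]2`, the ring carbon C2 carries the methyl ester group and is bonded to the ring oxygen, while C3 is bonded to the ring carbonyl carbon. On the alkyne, C6 carries the hydroxymethyl group and C9 is the terminal carbon with its hydrogen. The step drawn here, read from left to right, is a Diels-Alder reaction of a 2-pyrone with an alkyne. Two bonds form, C3-C6 and C2-C9, and C8-C7 rises to a double bond in the bridged product, while C6-C9 drops from a triple to a double bond and C2-C7 and C3-C8 become single bonds.

The forecaster reasoned that the pyrone ring would be a poor diene, since it had to give up delocalization and its carbonyl and ester groups left it electron-poor. The forecaster judged the alkyne a sluggish partner, since its hydroxymethyl group neither donated nor withdrew strongly. The barrier was expected to carry both handicaps. For the whole step the forecaster reasoned that two new carbon-carbon bonds in place of two pi bonds should be strongly downhill. It thought the lost delocalization and the bridged bicyclic frame would take back a good part of that. It concluded that the step would be moderately exothermic.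

What follows is electronic energy at ωB97M-V/def2-TZVP on geometries from B3LYP-D3(BJ)/def2-SVP in the gas phase wherever nothing else is named, with each barrier counted from the separated molecules. With the saddle point and the minima on both sides kept as optimised at B3LYP-D3(BJ)/def2-SVP, the barrier in electronic energy above the separated molecules in the gas phase comes to 17.0 kcal/mol at B3LYP-D3(BJ)/def2-SVP, 19.3 kcal/mol at M06-2X/6-311+G(d,p), 14.2 kcal/mol at PBE0-D3(BJ)/def2-SVP and 20.7 kcal/mol at ωB97M-V/def2-TZVP. On the height of the climb, the blind forecast of 28.0 kcal/mol for the barrier in electronic energy above the separated molecules at ωB97M-V/def2-TZVP//B3LYP-D3(BJ)/def2-SVP in the gas phase was 7.3 kcal/mol too high.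

The comparison can also be put as shifts. First, in electronic energy in the gas phase, the change from B3LYP-D3(BJ)/def2-SVP to M06-2X/6-311+G(d,p)//B3LYP-D3(BJ)/def2-SVP raises the barrier, counted from the separated molecules, by 2.3 kcal/mol. A shift of opposite sign appears as well: in electronic energy in the gas phase, the change from B3LYP-D3(BJ)/def2-SVP to PBE0-D3(BJ)/def2-SVP//B3LYP-D3(BJ)/def2-SVP lowers the barrier, counted from the separated molecules, by 2.8 kcal/mol.

Continuum media come last. Going from the gas phase to a conductor-like polarizable continuum model of acetonitrile at B3LYP-D3(BJ)/def2-SVP, in electronic energy, raises the barrier, counted from the separated molecules, by 1.1 kcal/mol. Alongside it, going from the gas phase to the SMD (solvation model based on density) continuum model of acetonitrile at B3LYP-D3(BJ)/def2-SVP, in electronic energy, moves the barrier, counted from the separated molecules, by 1.0 kcal/mol, which counts as about the same. Next, going from the gas phase to a conductor-like polarizable continuum model of toluene at B3LYP-D3(BJ)/def2-SVP, in electronic energy, moves the barrier, counted from the separated molecules, by 0.6 kcal/mol, which counts as about the same. Finally, going from the gas phase to the SMD (solvation model based on density) continuum model of toluene at B3LYP-D3(BJ)/def2-SVP, in electronic energy, moves the barrier, counted from the separated molecules, by 0.8 kcal/mol, which counts as about the same.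

There remains the question of where the step leads. The path ends with a reaction energy in electronic energy between the minima at the two ends of the path at ωB97M-V/def2-TZVP//B3LYP-D3(BJ)/def2-SVP in the gas phase that comes to -33.3 kcal/mol. The geometry's own level gives a reaction energy in electronic energy between the minima at the two ends of the path at B3LYP-D3(BJ)/def2-SVP in the gas phase that comes to -28.3 kcal/mol. The separated species have a reaction energy in electronic energy between the separate, relaxed molecules of the two sides at ωB97M-V/def2-TZVP//B3LYP-D3(BJ)/def2-SVP in the gas phase that comes to -39.4 kcal/mol. The blind forecast of -22.0 kcal/mol for the reaction energy in electronic energy between the separate, relaxed molecules of the two sides at ωB97M-V/def2-TZVP//B3LYP-D3(BJ)/def2-SVP in the gas phase was 17.4 kcal/mol too high.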